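`CO[C-:6]([CH:7]=[CH2:3])[N+:4]#[C:5]C`

You have six versions of one reaction in front of you today, and they differ at a single spot: the group on C6. Six groups are tried there: methoxy, 4-cyanophenyl, 4-(methoxycarbonyl)phenyl, fluoro, 2-methoxyphenyl and 4-methoxyphenyl.

Take the methoxy member as your drawing: `CO[C-:6]([CH:7]=[CH2:3])[N+:4]#[C:5]C>>CO[C:6]1=[CH:7][CH2:3][C:5](C)=[N:4]1`. What do you see on the left? C6 is bonded to N4, N4 is triply bonded to C5, and C5 carries a methyl group. C6 also carries a two-carbon arm, C7 and then C3, with a double bond between those two atoms.

Now, which bonds have to change? The end of the arm reaches over to C5, and C5-C3 forms as the new bond. C6-C7 rises to a double bond, C7-C3 drops to a single bond, and N4-C5 drops from a triple to a double bond. Those changes are common to all six members. As drawn, the product holds a ring of five atoms, one of them a nitrogen.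

What differs, then, and where does it stand? The varied group is attached directly to C6, and you can count along the chain: C6 lies two bonds from each end of the new bond. Look next at the atom attached to C6. In the methoxy member it is an oxygen, and in the fluoro member it is a fluorine. In the other four it is a carbon of a phenyl ring. Those four divide again by what the ring bears and where. The 4-cyanophenyl, 4-(methoxycarbonyl)phenyl and 4-methoxyphenyl members carry their group at ring position 4, whereas the 2-methoxyphenyl member has its methoxy group on the ring carbon next to the one attached to C6. Compare `C=C[C-]([N+]#CC)c1ccccc1OC` with `C=C[C-]([N+]#CC)c1ccc(OC)cc1` and you can see the difference.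

How high is the barrier to this ring closure, and how much does it change with the group? Before we look at any energy, here is the convention. The level is ωB97M-V/def2-TZVP//B3LYP-D3(BJ)/def2-SVP in the gas phase and the energies are given in electronic energy, unless something else is named; a barrier is counted from the reactant at its lowest located minimum.

Put one member with an oxygen on C6 beside one with a cyano group on the phenyl ring, and the barrier in electronic energy above the reactant at its lowest located minimum at ωB97M-V/def2-TZVP//B3LYP-D3(BJ)/def2-SVP in the gas phase for the methoxy member, 7.8 kcal/mol, is lower than that for the 4-cyanophenyl member, 8.9 kcal/mol. Take a second pair, and the barrier in electronic energy above the reactant at its lowest located minimum at ωB97M-V/def2-TZVP//B3LYP-D3(BJ)/def2-SVP in the gas phase for the 4-(methoxycarbonyl)phenyl member, 9.0 kcal/mol, and that for the fluoro member, 8.7 kcal/mol, are about the same. Then come the two phenyl groups that bear a methoxy group: the barrier in electronic energy above the reactant at its lowest located minimum at ωB97M-V/def2-TZVP//B3LYP-D3(BJ)/def2-SVP in the gas phase for the 2-methoxyphenyl member, 9.0 kcal/mol, and that for the 4-methoxyphenyl member, 8.8 kcal/mol, are about the same. Over all of these, the calculation gives a range of 1.2 kcal/mol between the lowest and the highest value of the barrier in electronic energy above the reactant at its lowest located minimum at ωB97M-V/def2-TZVP//B3LYP-D3(BJ)/def2-SVP in the gas phase in the series.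

Which other quantity changes from member to member alongside these barriers? Ask about one at a time, beginning with the reaction energy of the ring closure. With oxygen or fluorine on C6, you have a reaction energy of -54.4 kcal/mol in electronic energy between the separate, relaxed molecules of the two sides at ωB97M-V/def2-TZVP//B3LYP-D3(BJ)/def2-SVP in the gas phase for the methoxy member, and a reaction energy of -53.9 kcal/mol in electronic energy between the separate, relaxed molecules of the two sides at ωB97M-V/def2-TZVP//B3LYP-D3(BJ)/def2-SVP in the gas phase for the fluoro member. With the cyano group or the ester group on the phenyl ring, you have a reaction energy of -52.1 kcal/mol in electronic energy between the separate, relaxed molecules of the two sides at ωB97M-V/def2-TZVP//B3LYP-D3(BJ)/def2-SVP in the gas phase for the 4-cyanophenyl member, and a reaction energy of -51.9 kcal/mol in electronic energy between the separate, relaxed molecules of the two sides at ωB97M-V/def2-TZVP//B3LYP-D3(BJ)/def2-SVP in the gas phase for the 4-(methoxycarbonyl)phenyl member. With a methoxy group on the phenyl ring, the pair is a reaction energy of -53.3 kcal/mol in electronic energy between the separate, relaxed molecules of the two sides at ωB97M-V/def2-TZVP//B3LYP-D3(BJ)/def2-SVP in the gas phase for the 2-methoxyphenyl member, and a reaction energy of -52.6 kcal/mol in electronic energy between the separate, relaxed molecules of the two sides at ωB97M-V/def2-TZVP//B3LYP-D3(BJ)/def2-SVP in the gas phase for the 4-methoxyphenyl member.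

Next comes a length. How far apart are C3 and C5 at the transition state? In rising order of the length of C5-C3 at the transition state: the 4-(methoxycarbonyl)phenyl member, 2.42 Å, and the 4-cyanophenyl member, 2.42 Å, and the 2-methoxyphenyl member, 2.43 Å, and the 4-methoxyphenyl member, 2.43 Å, about the same; the methoxy member, 2.47 Å, and the fluoro member, 2.48 Å, about the same.

A distance is one measure of the new bond, and its bond order is another. Bond orders are Wiberg bond orders in the IAO basis, at B3LYP-D3(BJ)/def2-SVP. How far has the new bond come in each member? With oxygen or fluorine on C6, C5-C3 has made 24% of its change in bond order at the transition state of the methoxy member, and C5-C3 has made 24% of its change in bond order at the transition state of the fluoro member. With the cyano or ester group on the phenyl ring, C5-C3 has made 25% of its change in bond order at the transition state of the 4-cyanophenyl member, and C5-C3 has made 25% of its change in bond order at the transition state of the 4-(methoxycarbonyl)phenyl member. With the methoxy group on the phenyl ring, C5-C3 has made 23% of its change in bond order at the transition state of the 2-methoxyphenyl member, and C5-C3 has made 24% of its change in bond order at the transition state of the 4-methoxyphenyl member.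

Where on the path, then, does the saddle point stand? In the calculation, the transition state is early in all six members.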